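`CC(C)[S@:6]([S:3][CH3:7])=[O:1]`

H7-O1 has to be made, while H7-C7 and S3-S6 have to be broken, in the step `CC(C)[S@:6]([S:3][CH3:7])=[O:1]>>[CH2:7]=[S:3].CC(C)[S:6][OH:1]`. The step drawn here, read from left to right, is a syn elimination of a thiosulfinate over five centres, giving a thiocarbonyl compound and a sulfenic acid. In the reactant `[CH3:7][S:3][S@:6](=[O:1])C(C)C`, S6 is a stereocentre as drawn and bears three groups: the oxygen O1, an isopropyl group and the sulfur S3. S3 carries the methyl carbon C7, and H7 is one of the three hydrogens on that carbon. The product side holds two separate molecules. One, `[CH2:7]=[S:3]`, is made up of C7, its two remaining hydrogens and S3. C7-S3 rises to a double bond. The other, `CC(C)[S:6][OH:1]`, has S6 between the isopropyl group and O1, and H7 is the hydroxyl hydrogen on O1. S6-O1 drops to a single bond. Each reaction energy is taken between the separate, relaxed molecules of the two sides; the energies are electronic, in the gas phase; the geometries come from B3LYP-D3(BJ)/def2-SVP and stay the same at both levels. This step's reaction energy reads 16.5 kcal/mol at B3LYP/def2-SVP and 23.3 kcal/mol at B3LYP-D3(BJ)/def2-SVP: a shift of +6.8 kcal/mol. In this class, with 96 steps counted, the median shift is +7.7 kcal/mol and eight of ten fall between +6.2 kcal/mol and +8.9 kcal/mol; this step is among those counted and lies inside that span. Given a further step of the class, add 7.7 kcal/mol to its reaction energy at B3LYP/def2-SVP to estimate the one at B3LYP-D3(BJ)/def2-SVP; 1.5 kcal/mol is the margin, as far as that span reaches from the median; what the margin covers is the shift's spread among the counted steps, not the error of either level. Worked on this step, 16.5 kcal/mol plus 7.7 kcal/mol makes 24.2 kcal/mol, where B3LYP-D3(BJ)/def2-SVP gives 23.3 kcal/mol; the two values lie 0.9 kcal/mol apart, inside the margin; the rule aside, 6.8 kcal/mol separates the value at B3LYP/def2-SVP from the value at B3LYP-D3(BJ)/def2-SVP.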